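`F[C:6]([CH:7]=[CH2:1])=[CH2:8].CC[CH:4]=[S:9]`

Start with the ring of six atoms in which the bonds change, C1, C7, C6, C8, C4 and S9, in `F[C:6]([CH:7]=[CH2:1])=[CH2:8].CC[CH:4]=[S:9]>>CC[C@@H:4]1[CH2:8][C:6](F)=[CH:7][CH2:1][S:9]1`. The step drawn here, read from left to right, is a hetero-Diels-Alder reaction of a diene with a thiocarbonyl compound. C6 carries the fluorine and C4 carries the ethyl group. C8-C4 and C1-S9 are the two new bonds. C4-S9 drops to a single bond, C8-C6 drops to a single bond, C7-C1 drops to a single bond, and C6-C7 rises to a double bond. The transition state is exo, with ethyl as the reference group.

How high is the barrier of this step? Which kind of energy do you mean when you answer, and where do you start counting? Let us fix a convention: the level is ωB97M-V/def2-TZVP//B3LYP-D3(BJ)/def2-SVP in the gas phase, the energies are given in electronic energy and a barrier is counted from the separated molecules, unless something else is named. For this step the calculation gives a 10.8 kcal/mol barrier above the separated molecules, in electronic energy at ωB97M-V/def2-TZVP//B3LYP-D3(BJ)/def2-SVP in the gas phase.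

Now walk through the kinds of energy. What happens with zero-point energy? You get a 12.4 kcal/mol barrier above the separated molecules, in electronic energy with zero-point energy at ωB97M-V/def2-TZVP//B3LYP-D3(BJ)/def2-SVP in the gas phase. Move on to enthalpy, and the step has an 11.7 kcal/mol barrier above the separated molecules, in enthalpy at ωB97M-V/def2-TZVP//B3LYP-D3(BJ)/def2-SVP in the gas phase. Free energy comes next, with a 25.3 kcal/mol barrier above the separated molecules, in free energy (harmonic, 1 atm) at ωB97M-V/def2-TZVP//B3LYP-D3(BJ)/def2-SVP in the gas phase.

The treatment of low modes after Grimme gives each vibration an entropy between that of a harmonic oscillator and that of a free rotor, the softer the vibration the closer to the rotor, while zero-point energy and enthalpy stay harmonic. With that treatment you read a 25.6 kcal/mol barrier above the separated molecules, in free energy (low modes after Grimme, 1 atm) at ωB97M-V/def2-TZVP//B3LYP-D3(BJ)/def2-SVP in the gas phase. And the standard state? Switch it, and the harmonic treatment shows a 23.4 kcal/mol barrier above the separated molecules, in free energy (harmonic, 1 M) at ωB97M-V/def2-TZVP//B3LYP-D3(BJ)/def2-SVP in the gas phase. In that same standard state, the treatment after Grimme shows a 23.7 kcal/mol barrier above the separated molecules, in free energy (low modes after Grimme, 1 M) at ωB97M-V/def2-TZVP//B3LYP-D3(BJ)/def2-SVP in the gas phase.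

Every number up to here starts from the separated molecules. Where else can you start? The two partners form a complex at the reactant end of the path, and that complex is a starting point of its own. Counted from there, the calculation finds a 10.7 kcal/mol barrier above the complex of the two partners, in electronic energy at ωB97M-V/def2-TZVP//B3LYP-D3(BJ)/def2-SVP in the gas phase. The climb in harmonic free energy comes out as a 15.8 kcal/mol barrier above the complex of the two partners, in free energy (harmonic, 1 atm) at ωB97M-V/def2-TZVP//B3LYP-D3(BJ)/def2-SVP in the gas phase. With the low modes after Grimme you have a 14.0 kcal/mol barrier above the complex of the two partners, in free energy (low modes after Grimme, 1 atm) at ωB97M-V/def2-TZVP//B3LYP-D3(BJ)/def2-SVP in the gas phase.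

How far apart do the two zeros lie? Counted from the complex of the two partners the barrier in electronic energy at B3LYP-D3(BJ)/def2-SVP in the gas phase is 1.5 kcal/mol higher than counted from the separated molecules. One caution: in a basis of this size each partner borrows the other's basis functions once the two are close, which lowers the complex and the transition state by a few kcal/mol against the separated molecules (basis-set superposition).

Where does the step lead? The step brings a reaction energy that comes to -40.7 kcal/mol between the minima at the two ends of the path, in electronic energy at B3LYP-D3(BJ)/def2-SVP in the gas phase. The calculation also gives a reaction energy that comes to -44.2 kcal/mol between the minima at the two ends of the path, in electronic energy at ωB97M-V/def2-TZVP//B3LYP-D3(BJ)/def2-SVP in the gas phase.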